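How far along its path does the saddle point of this step lie, and where does that stand among steps of its kind?

Let us start at the reactant end of the path, where no bond has begun to change, and take the reaction as drawn: `O=C[C:4]#[N+:1][S-:2].CC[C:8]#[C:3]C(=O)OC>>CC[c:8]1[s:2][n:1][c:4](C=O)[c:3]1C(=O)OC`. The step drawn here, read from left to right, is a 1,3-dipolar cycloaddition of a nitrile sulfide to an alkyne.

The left side holds two molecules. The nitrile sulfide `O=C[C:4]#[N+:1][S-:2]` has three reacting atoms in a row: C4 is triple-bonded to N1, and N1 is singly bonded to S2. The drawing puts a formal positive charge on N1 and a formal negative charge on S2. S2 carries no other atom. C4 carries a formyl group, joined through the formyl carbon. The alkyne `CC[C:8]#[C:3]C(=O)OC` has its triple bond between C8 and C3. C8 carries an ethyl group, and C3 carries a methyl ester group, joined through its carbonyl carbon. None of the atoms C4, S2, C8 and C3 carries a hydrogen.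

Now read across to the product `CC[c:8]1[s:2][n:1][c:4](C=O)[c:3]1C(=O)OC`. Two bonds form in this step. The new bond C4-C3 joins the carbon end of the nitrile sulfide to the alkyne carbon that bears the ester group. The new bond S2-C8 joins the sulfur end to the alkyne carbon that bears the ethyl group.

The product is a five-membered ring of three carbons, one nitrogen and one sulfur. Walk round it from the sulfur: S2 is joined to N1, N1 to C4, C4 to C3, C3 to C8, and C8 back to S2. The atoms of C4-N1 stay joined, and so do those of C3-C8: each pair is triple-bonded on the left and forms a ring bond on the right. Nothing leaves, and every atom of the two molecules stands in the product. The three groups come through as they were, with the formyl group on C4, the ester group on C3 and the ethyl group on C8. The formyl and ester groups therefore stand on neighbouring ring carbons, and the ethyl group stands on the ring carbon bonded to sulfur.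

How far a bond has come means the share that it has made of its change in Wiberg bond order between the path's two ends; energies are electronic, at B3LYP-D3(BJ)/def2-SVP, in the gas phase, counted from the complex of the two partners. The step has a barrier of 10.3 kcal/mol and a reaction energy of -78.2 kcal/mol. At the saddle point C4-C3 measures 2.32 Å (bond order 0.21) and S2-C8 measures 2.87 Å (bond order 0.18). 16%: so far, on the mean, the two forming bonds have come at the saddle point; over 205 steps of the class, computed alike, the median is 18%, and the middle eight tenths run from 16% to 20%: this step lies at the lower edge of that span. Of these steps the half with a reaction energy of -75.4 kcal/mol or under has its saddle points at a median of 17%, the other half at 19%: in this class the bonds have come less far at the saddle points of the more downhill steps; this step is of the more downhill half. Its class beside two others computed alike, in the order of their median reaction energies; each gives that median and the median of how far the bonds have come at the saddle points: this step's own class, 205 steps: -75.4 kcal/mol, 18%; 142 steps of the kind a loss of carbon dioxide from a beta-lactone ([2+2] cycloreversion to an alkene): -14.7 kcal/mol, 59%; 34 steps of the kind a [2+2] cycloreversion of a beta-lactam to an alkene and an isocyanate: +13.8 kcal/mol, 66%. On the same geometries the more reliable ωB97M-V/def2-TZVP gives this step a reaction energy of -89.5 kcal/mol. At ωB97M-V/def2-TZVP the median reaction energy for this step's class would be about -83 kcal/mol in place of -75.4 kcal/mol.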